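`COC[C@:7]1([Cl:3])[N:2]=[N:1]1`

A: C7-N2 and C7-N1 have to break in `COC[C@:7]1([Cl:3])[N:2]=[N:1]1>>COC[C:7][Cl:3].[N:2]#[N:1]`, and the drawing has no bond that forms.

B: What does that leave on each side?

A: On the left, C7, N2 and N1 make up a three-membered ring, and C7 carries Cl3 and the methoxymethyl group. On the right, C7 has two neighbours, Cl3 and the carbon of that chain, and the two nitrogens leave as dinitrogen. N2-N1 rises from a double to a triple bond.

The step drawn here, read from left to right, is a loss of dinitrogen from a diazirine to a carbene.

B: Where do the structures come from?

A: The saddle point and the minima on both sides were optimised at B3LYP-D3(BJ)/def2-SVP in gas phase. Every other level here is a single point on those structures.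

B: Then three questions are open. How high is the barrier at the level of the structures, what do the other levels give for this saddle point, and how far does each of them stand from the first number?

A: What follows is electronic energy at B3LYP-D3(BJ)/def2-SVP in the gas phase wherever nothing else is named, with each barrier counted from the reactant at its lowest located minimum. For the loss of dinitrogen, the calculation puts the saddle point at a 33.3 kcal/mol barrier in electronic energy above the reactant at its lowest located minimum at B3LYP-D3(BJ)/def2-SVP in the gas phase.

B: And at B3LYP-D3(BJ)/def2-TZVP?

A: The single point there comes to a 28.6 kcal/mol barrier in electronic energy above the reactant at its lowest located minimum at B3LYP-D3(BJ)/def2-TZVP//B3LYP-D3(BJ)/def2-SVP in the gas phase.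

B: Now the other functional with that basis set, PBE0-D3(BJ)/def2-TZVP.

A: This saddle point then stands at a 34.9 kcal/mol barrier in electronic energy above the reactant at its lowest located minimum at PBE0-D3(BJ)/def2-TZVP//B3LYP-D3(BJ)/def2-SVP in the gas phase.

B: Which leaves ωB97X-D/def2-SVP.

A: That single point yields a 40.4 kcal/mol barrier in electronic energy above the reactant at its lowest located minimum at ωB97X-D/def2-SVP//B3LYP-D3(BJ)/def2-SVP in the gas phase.

B: What about the two ends of the step, with the carbene and dinitrogen apart from each other?

A: In the same order of levels, the step carries a 13.4 kcal/mol reaction energy in electronic energy between the separate, relaxed molecules of the two sides at B3LYP-D3(BJ)/def2-SVP in the gas phase. Next comes a 5.6 kcal/mol reaction energy in electronic energy between the separate, relaxed molecules of the two sides at B3LYP-D3(BJ)/def2-TZVP//B3LYP-D3(BJ)/def2-SVP in the gas phase. Then comes a 15.4 kcal/mol reaction energy in electronic energy between the separate, relaxed molecules of the two sides at PBE0-D3(BJ)/def2-TZVP//B3LYP-D3(BJ)/def2-SVP in the gas phase. The last entry is a 16.5 kcal/mol reaction energy in electronic energy between the separate, relaxed molecules of the two sides at ωB97X-D/def2-SVP//B3LYP-D3(BJ)/def2-SVP in the gas phase.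

B: Back to the barrier, then. How far does each single point stand from the level of the structures, taking the same basis-set change to begin with?

A: In electronic energy in the gas phase, the change from B3LYP-D3(BJ)/def2-SVP to B3LYP-D3(BJ)/def2-TZVP//B3LYP-D3(BJ)/def2-SVP lowers the barrier, counted from the reactant at its lowest located minimum, by 4.7 kcal/mol.

B: And the second of them?

A: In electronic energy in the gas phase, the change from B3LYP-D3(BJ)/def2-SVP to PBE0-D3(BJ)/def2-TZVP//B3LYP-D3(BJ)/def2-SVP raises the barrier, counted from the reactant at its lowest located minimum, by 1.6 kcal/mol.

B: The third?

A: In electronic energy in the gas phase, the change from B3LYP-D3(BJ)/def2-SVP to ωB97X-D/def2-SVP//B3LYP-D3(BJ)/def2-SVP raises the barrier, counted from the reactant at its lowest located minimum, by 7.1 kcal/mol.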